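`C/[N:3]=[C:5](\c1ccoc1)[O:8][C:1](C)=O`

N3 carries a methyl group and stands double-bonded to C5. C5 also carries a furan ring and O8, and O8 carries an acetyl group through its carbonyl carbon C1. The step as drawn is `C/[N:3]=[C:5](\c1ccoc1)[O:8][C:1](C)=O>>C[N:3]([C:5](c1ccoc1)=[O:8])[C:1](C)=O`. The step drawn here, read from left to right, is a Mumm rearrangement. N3-C1 forms and O8-C1 breaks, so the acetyl group passes from O8 to N3. C5-O8 rises to a double bond and C5-N3 drops to a single bond. In the product, N3 bears the methyl group, the acetyl group and C5, and C5 keeps the furan ring.

From these structures, the forecaster pictured a cyclic transition state with C1 bound to N3 and O8 at once. The forecaster reasoned that the imine nitrogen was only moderately nucleophilic. Its lone pair would have to twist toward C1, and that motion should add to the cost of closing the ring. The forecaster expected a costly shift on those counts. A clearly downhill reaction was also expected. The forecaster reasoned that an imide with two carbonyl groups sharing the nitrogen lone pair would be more stable than the imidate ester. The forecaster argued that a carbon-oxygen double bond would be stronger than the carbon-nitrogen double bond it replaced. The furan ring should also come into conjugation with a true amide-type carbonyl.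

The question now is how high the saddle point stands. Unless something else is named, an energy here is an electronic energy at ωB97M-V/def2-TZVP on geometries from B3LYP-D3(BJ)/def2-SVP in the gas phase, and a barrier is counted from the reactant at its lowest located minimum. The calculation finds a 19.6 kcal/mol barrier in electronic energy above the reactant at its lowest located minimum at ωB97M-V/def2-TZVP//B3LYP-D3(BJ)/def2-SVP in the gas phase. On the height of this barrier, the blind forecast of 33.0 kcal/mol for the barrier in electronic energy above the reactant at its lowest located minimum at ωB97M-V/def2-TZVP//B3LYP-D3(BJ)/def2-SVP in the gas phase was 13.4 kcal/mol too high.

The same geometries can be carried to other levels. The barrier in electronic energy above the reactant at its lowest located minimum in the gas phase, always with the saddle point and the minima on both sides as optimised at B3LYP-D3(BJ)/def2-SVP, comes to 17.4 kcal/mol at B3LYP-D3(BJ)/def2-SVP, 16.9 kcal/mol at PBE0-D3(BJ)/def2-TZVP, 19.3 kcal/mol at ωB97X-D/def2-TZVP and 19.6 kcal/mol at ωB97M-V/def2-TZVP. Two of these values can be set directly beside the level of the geometries. Going from B3LYP-D3(BJ)/def2-SVP to PBE0-D3(BJ)/def2-TZVP//B3LYP-D3(BJ)/def2-SVP, in electronic energy in the gas phase, moves the barrier, counted from the reactant at its lowest located minimum, by 0.5 kcal/mol, which counts as about the same. In the second comparison, going from B3LYP-D3(BJ)/def2-SVP to ωB97X-D/def2-TZVP//B3LYP-D3(BJ)/def2-SVP, in electronic energy in the gas phase, raises the barrier, counted from the reactant at its lowest located minimum, by 1.9 kcal/mol.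

The last variation adds a continuum solvent. For the first solvent, going from the gas phase to a conductor-like polarizable continuum model of acetonitrile at B3LYP-D3(BJ)/def2-SVP, in electronic energy, moves the barrier, counted from the reactant at its lowest located minimum, by 0.3 kcal/mol, which counts as about the same, and going from the gas phase to the SMD (solvation model based on density) continuum model of acetonitrile at B3LYP-D3(BJ)/def2-SVP, in electronic energy, moves the barrier, counted from the reactant at its lowest located minimum, by 0.0 kcal/mol, which counts as about the same. For the second solvent, going from the gas phase to a conductor-like polarizable continuum model of toluene at B3LYP-D3(BJ)/def2-SVP, in electronic energy, moves the barrier, counted from the reactant at its lowest located minimum, by 0.2 kcal/mol, which counts as about the same, and going from the gas phase to the SMD (solvation model based on density) continuum model of toluene at B3LYP-D3(BJ)/def2-SVP, in electronic energy, moves the barrier, counted from the reactant at its lowest located minimum, by 1.0 kcal/mol, which counts as about the same.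

Where does the step lead? The path ends with a reaction energy of -18.3 kcal/mol in electronic energy between the minima at the two ends of the path at ωB97M-V/def2-TZVP//B3LYP-D3(BJ)/def2-SVP in the gas phase. The geometry's own level gives a reaction energy of -19.6 kcal/mol in electronic energy between the minima at the two ends of the path at B3LYP-D3(BJ)/def2-SVP in the gas phase. The calculation also yields a reaction energy of -16.0 kcal/mol in electronic energy between the separate, relaxed molecules of the two sides at ωB97M-V/def2-TZVP//B3LYP-D3(BJ)/def2-SVP in the gas phase. The blind forecast of -17.0 kcal/mol for the reaction energy in electronic energy between the separate, relaxed molecules of the two sides at ωB97M-V/def2-TZVP//B3LYP-D3(BJ)/def2-SVP in the gas phase was 1.0 kcal/mol too low, which counts as a hit.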